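The bonds that have to be made in `C[N-:3][N+:2]#[C:7]c1ccccc1.OC[C:9]#[CH:5]>>C[n:3]1[n:2][c:7](-c2ccccc2)[c:9](CO)[cH:5]1` are C7-C9 and N3-C5. No drawn connection breaks outright: C7-N2 and C9-C5 are triple bonds on the left and ring bonds on the right. In the first partner, N3 carries the methyl group and C7 carries the phenyl group. In the second partner, C9 carries the hydroxymethyl group and C5 is the terminal carbon with its hydrogen. The product ring has five atoms: N3, N2, C7, C9 and C5.

As drawn, from left to right, this step is a 1,3-dipolar cycloaddition of a nitrile imine to an alkyne.

The saddle point and the minima on both sides were optimised at B3LYP-D3(BJ)/def2-SVP, and at the saddle point the reacting atoms form a ring of five atoms. How high is the barrier to this ring closure, and how far does its number differ from level to level? The level is B3LYP-D3(BJ)/def2-SVP in the gas phase, the energies are given in electronic energy and a barrier is counted from the complex of the two partners, unless something else is named. For the optimised structures themselves, the calculation gives a barrier of 7.1 kcal/mol at B3LYP-D3(BJ)/def2-SVP in the gas phase, in electronic energy, above the complex of the two partners. Each remaining level is a single point on those structures. The first single point yields a barrier of 8.9 kcal/mol at M06-2X/6-31G(d)//B3LYP-D3(BJ)/def2-SVP in the gas phase, in electronic energy, above the complex of the two partners. The basis set changes in the second, which brings a barrier of 9.7 kcal/mol at M06-2X/6-311+G(d,p)//B3LYP-D3(BJ)/def2-SVP in the gas phase, in electronic energy, above the complex of the two partners. A different functional and basis set in the third lead to a barrier of 9.1 kcal/mol at ωB97M-V/def2-TZVP//B3LYP-D3(BJ)/def2-SVP in the gas phase, in electronic energy, above the complex of the two partners.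

What energy separates the two ends of the path? The optimised structures come with a -108.1 kcal/mol reaction energy at B3LYP-D3(BJ)/def2-SVP in the gas phase, in electronic energy, between the minima at the two ends of the path. The first single point yields a -114.1 kcal/mol reaction energy at M06-2X/6-31G(d)//B3LYP-D3(BJ)/def2-SVP in the gas phase, in electronic energy, between the minima at the two ends of the path. The second brings a -108.3 kcal/mol reaction energy at M06-2X/6-311+G(d,p)//B3LYP-D3(BJ)/def2-SVP in the gas phase, in electronic energy, between the minima at the two ends of the path. The third leads to a -110.8 kcal/mol reaction energy at ωB97M-V/def2-TZVP//B3LYP-D3(BJ)/def2-SVP in the gas phase, in electronic energy, between the minima at the two ends of the path.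

How large is each barrier's shift against the level of the optimisation? For the first single point, in electronic energy in the gas phase, the change from B3LYP-D3(BJ)/def2-SVP to M06-2X/6-31G(d)//B3LYP-D3(BJ)/def2-SVP raises the barrier, counted from the complex of the two partners, by 1.8 kcal/mol. For the second, in electronic energy in the gas phase, the change from B3LYP-D3(BJ)/def2-SVP to M06-2X/6-311+G(d,p)//B3LYP-D3(BJ)/def2-SVP raises the barrier, counted from the complex of the two partners, by 2.6 kcal/mol. For the third, in electronic energy in the gas phase, the change from B3LYP-D3(BJ)/def2-SVP to ωB97M-V/def2-TZVP//B3LYP-D3(BJ)/def2-SVP raises the barrier, counted from the complex of the two partners, by 2.0 kcal/mol.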